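Let us start with what is on the board. Two ketenes, `C[CH:2]=[C:1]=O` and `O=[C:1]=[CH:2]F`, each meet the same aldehyde, `[O:9]=[CH:8]c1cccs1`, and each closes a four-membered ring. The ketene carbon C2 bears the group that varies, a methyl group in one member and a fluorine in the other. C2 is itself a reacting atom: C2-C8 forms on it, and C1-O9 forms on its neighbour C1. The thiophene ring on C8 stays the same in both members.

What would one expect from these structures alone? The forecaster pictured O9 bonding to C1 with C2-C8 lagging and with negative charge gathering on C2. A fluorine on C2 should pull electron density away through its bonds, and it should make C1 a keener target for O9. The forecaster expected that pull to stabilise the negative charge on C2. The forecaster thought that a methyl group would do the opposite. The forecaster concluded that the fluoro member should have the lower barrier, and it guessed a size for the gap.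

What follows is electronic energy at ωB97M-V/def2-TZVP on geometries from B3LYP-D3(BJ)/def2-SVP in the gas phase wherever nothing else is named, with each barrier counted from the separated molecules. On the direction of the effect, the blind forecast that the fluoro member would have the lower barrier holds: the barrier in electronic energy above the separated molecules at ωB97M-V/def2-TZVP//B3LYP-D3(BJ)/def2-SVP in the gas phase for the methyl member, 22.6 kcal/mol, is higher than that for the fluoro member, 9.9 kcal/mol. The blind forecast of 5.0 kcal/mol for the gap by which the fluoro member would lie below the other, both barriers taken in electronic energy above the separated molecules at ωB97M-V/def2-TZVP//B3LYP-D3(BJ)/def2-SVP in the gas phase, came out 7.7 kcal/mol too small. On the board we note that the barrier in electronic energy above the separated molecules at ωB97M-V/def2-TZVP//B3LYP-D3(BJ)/def2-SVP in the gas phase of the methyl member lies 12.7 kcal/mol above that of the fluoro member.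

Now we turn to the two transition states. The bond orders are of Wiberg's kind, in the IAO basis and the charges are IAO charges, at B3LYP-D3(BJ)/def2-SVP. The varied group sits on C2. The bond to ask about next is C2-C8, the one that forms on that atom. The share of its change in bond order that C2-C8 has made at the transition state of the methyl member, 23%, is larger than that at the transition state of the fluoro member, 15%. Then we step over to C1, the neighbour of C2, and take C1-O9: the share of its change in bond order that C1-O9 has made at the transition state of the fluoro member, 43%, is smaller than that at the transition state of the methyl member, 60%.

We now read each member on its own. At the transition state of the methyl member, C2-C8 is less advanced than C1-O9, and at the transition state of the fluoro member, C1-O9 is further along than C2-C8. Where each transition state stands on the path is a separate question: the transition state of the methyl member is central, and the transition state of the fluoro member is early.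

What about the charges on the reacting atoms? We begin with the atom that bears the varied group: the charge on C2 at the transition state of the fluoro member, -0.05 e, is more positive than that at the transition state of the methyl member, -0.29 e. Turning to O9, the charge on O9 at the transition state of the fluoro member, -0.34 e, and that at the transition state of the methyl member, -0.32 e, are about the same.

Where does each member end up once the ring has closed? The reaction energy in electronic energy between the separate, relaxed molecules of the two sides at ωB97M-V/def2-TZVP//B3LYP-D3(BJ)/def2-SVP in the gas phase for the methyl member, -30.2 kcal/mol, is higher than that for the fluoro member, -40.3 kcal/mol. We also write down a second pair of barriers: the barrier in electronic energy above the separated molecules at B3LYP-D3(BJ)/def2-SVP in the gas phase for the methyl member, 15.1 kcal/mol, is higher than that for the fluoro member, 3.9 kcal/mol.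

Does the share of its bond order change that C1-O9 has made at the transition state go along with the barrier here?

In this pair the lower barrier in electronic energy above the separated molecules at ωB97M-V/def2-TZVP//B3LYP-D3(BJ)/def2-SVP in the gas phase goes with the smaller share of its change in bond order that C1-O9 has made at the transition state.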